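`O=C1C[N:3](O)[CH:1]1[N:7]=[C:9]=O`

Groups to note first: a hydroxyl on N3, an isocyanate group on C1, a ketone carbonyl right next to C1: `O=C1C[N:3](O)[CH:1]1[N:7]=[C:9]=O>>O=C1C[N:3](O)[C:9](=O)[N:7]=[CH:1]1`. A class here gathers steps in which the same bonds change; in this step a carbon-nitrogen bond forms, a carbon-nitrogen bond breaks, a carbon-nitrogen single bond becomes a double bond and a carbon-nitrogen double bond becomes a single bond; its fellow members are steps that start from one molecule, from a public data set, recomputed here. Membership goes by the changing bonds and by which of them share an atom, not by what else the molecule bears; the largest member has 10 non-hydrogen atoms.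

Start with the reactant, `O=[C:9]=[N:7][CH:1]1C(=O)C[N:3]1O`. Its core is a four-membered ring made of C1, N3, a methylene carbon and the ketone carbon. C1 carries one hydrogen and has N3 and the ketone carbon as ring neighbours; its remaining bond leaves the ring and runs to N7. N3 has three single bonds: to C1, to the methylene carbon and to the hydroxyl oxygen. N7 is the nitrogen of the isocyanate group, double-bonded to C9, and C9 has a second double bond, to its oxygen. Now the changes, as drawn. N3-C9 forms and N3-C1 breaks. C9-N7 drops to a single bond, and C1-N7 rises to a double bond. At the saddle point the reacting atoms N3, C1, N7 and C9 form a ring of four atoms. New in the product, `O=C1[CH:1]=[N:7][C:9](=O)[N:3](O)C1`, is a six-membered ring: C9 is now a carbonyl carbon bonded to both nitrogens, and C1 is an imine carbon bearing its hydrogen.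

Barriers from the minimum at the reactant end of the path, in electronic energy, in the gas phase, on geometries optimised at B3LYP-D3(BJ)/def2-SVP. Between B3LYP-D3(BJ)/def2-SVP and ωB97M-V/def2-TZVP this step's barrier moves by +0.2 kcal/mol: from 39.3 kcal/mol to 39.5 kcal/mol. Eight of ten of the 116 steps of its class computed alike show a move between -3.4 kcal/mol and +0.4 kcal/mol, with a median of -1.3 kcal/mol: this step lies inside that span. The class's median move, -1.3 kcal/mol, is smaller than the allowance, so it is the allowance that counts; what carries over to a next step computed alike is the barrier at B3LYP-D3(BJ)/def2-SVP plus the class's median, with an allowance of 2.1 kcal/mol, as an estimate of the barrier at ωB97M-V/def2-TZVP: eight of ten or more of the counted steps lay inside. Taken as it is, this step's barrier at B3LYP-D3(BJ)/def2-SVP misses the one at ωB97M-V/def2-TZVP by 0.2 kcal/mol; the sum with the median, 38.0 kcal/mol, is 1.5 kcal/mol off, within the allowance; on this step the median added makes the miss larger, not smaller. This step is one of the 116 steps counted.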